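How high is the barrier of this step, and which of its numbers should I quote?

Let us start with the drawing: `COCCC[C@:3](C)([CH3:5])[Se@:6](C)=[O:9]>>COCCC[C:3](C)=[CH2:5].C[Se:6][OH:9]`. C3 carries a methyl group, a chain of three methylene units ending in a methoxy group, the selenium Se6 and the methyl carbon C5, which bears H5. Se6 carries its own methyl group and the oxygen O9. Reading the two sides against each other, the H5-O9 bond forms, the H5-C5 bond breaks, C3-Se6 breaks, and C3-C5 rises to a double bond.

As drawn, from left to right, this step is a selenoxide syn elimination.

What would one say from these structures alone? The forecaster reasoned that O9 was basic enough to take H5 within the molecule. It thought that the carbon-selenium bond was weak. It argued that a disubstituted alkene end at C3 would stabilise the transition state. A small methyl group on Se6 and a hydrogen on a methyl carbon should leave O9 a free path to H5. The remote methoxy end should act as a spectator. For the energy of the whole step, the forecaster judged that the strong oxygen-hydrogen bond and the weak carbon-selenium bond would outweigh the lost double-bond character between selenium and oxygen. It expected a clearly exothermic step in electronic energy.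

Now for the calculation. Throughout, energies are given in electronic energy at ωB97M-V/def2-TZVP//B3LYP-D3(BJ)/def2-SVP in the gas phase and a barrier is counted from the reactant at its lowest located minimum, unless something else is named. On that footing the step has a barrier of 25.7 kcal/mol in electronic energy above the reactant at its lowest located minimum at ωB97M-V/def2-TZVP//B3LYP-D3(BJ)/def2-SVP in the gas phase. The blind forecast of 21.0 kcal/mol for the barrier in electronic energy above the reactant at its lowest located minimum at ωB97M-V/def2-TZVP//B3LYP-D3(BJ)/def2-SVP in the gas phase proved 4.7 kcal/mol too low.

That is one answer to your question, and the same saddle point carries others. The first correction is zero-point energy, which brings a barrier of 21.5 kcal/mol in electronic energy with zero-point energy above the reactant at its lowest located minimum at ωB97M-V/def2-TZVP//B3LYP-D3(BJ)/def2-SVP in the gas phase.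

The enthalpy of activation is the difference in enthalpy between the saddle point and the reactant: the electronic difference with the vibrational zero-point and thermal terms included. The next rung is a barrier of 21.8 kcal/mol in enthalpy above the reactant at its lowest located minimum at ωB97M-V/def2-TZVP//B3LYP-D3(BJ)/def2-SVP in the gas phase. Free energy then gives a barrier of 19.5 kcal/mol in free energy (harmonic, 1 atm) above the reactant at its lowest located minimum at ωB97M-V/def2-TZVP//B3LYP-D3(BJ)/def2-SVP in the gas phase. The treatment of low modes comes next, with a barrier of 20.5 kcal/mol in free energy (low modes after Grimme, 1 atm) above the reactant at its lowest located minimum at ωB97M-V/def2-TZVP//B3LYP-D3(BJ)/def2-SVP in the gas phase. The standard state is the last setting, and there the calculation holds a barrier of 19.5 kcal/mol in free energy (harmonic, 1 M) above the reactant at its lowest located minimum at ωB97M-V/def2-TZVP//B3LYP-D3(BJ)/def2-SVP in the gas phase and a barrier of 20.5 kcal/mol in free energy (low modes after Grimme, 1 M) above the reactant at its lowest located minimum at ωB97M-V/def2-TZVP//B3LYP-D3(BJ)/def2-SVP in the gas phase.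

So much for the climb; now for where the step leads. One figure is a reaction energy that comes to -6.6 kcal/mol in electronic energy between the minima at the two ends of the path at B3LYP-D3(BJ)/def2-SVP in the gas phase. A second is a reaction energy that comes to -4.4 kcal/mol in electronic energy between the minima at the two ends of the path at ωB97M-V/def2-TZVP//B3LYP-D3(BJ)/def2-SVP in the gas phase. A third is a reaction energy that comes to 2.9 kcal/mol in electronic energy between the separate, relaxed molecules of the two sides at ωB97M-V/def2-TZVP//B3LYP-D3(BJ)/def2-SVP in the gas phase. The blind forecast of -12.0 kcal/mol for the reaction energy in electronic energy between the separate, relaxed molecules of the two sides at ωB97M-V/def2-TZVP//B3LYP-D3(BJ)/def2-SVP in the gas phase proved 14.9 kcal/mol too low.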